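The forecaster saw only the drawn structures, the list of bonds that change, and the setting of the calculation. It saw no energy, no distance and no bond order. The reaction before it was `C=[C:4]=[CH:3][NH:8]C(C)[CH:1]=[O:2]>>C=[C:4]1[C@H:1]([O-:2])[C@H](C)[NH+:8]=[CH:3]1`.

What do the structures themselves say? In the reactant `C=[C:4]=[CH:3][NH:8]C(C)[CH:1]=[O:2]` the nitrogen N8 is bonded to C3, C3 is doubly bonded to C4, and C4 carries a second double bond to a terminal methylene group. N8 is also joined to a carbon that bears a methyl group, and that carbon bears the aldehyde made of C1 and O2. C1-C4 forms, so a ring of five atoms closes. In the drawn product `C=[C:4]1[CH:3]=[NH+:8][C@@H](C)[C@H:1]1[O-:2]` the nitrogen carries a formal positive charge and O2 a formal negative one, while every hydrogen stays on its atom.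

Where on the path would the transition state lie? The forecaster reasoned that the nitrogen lone pair would feed through C3 to C4 and that C4 would attack the aldehyde carbon. It reasoned that the product would carry separated charges with nothing around it to stabilise them. The forecaster concluded that the product should lie above the neutral reactant and that the transition state should therefore look like the product.

What would that mean for the new bond and for the climb? The forecaster expected the forming bond to be already fairly short at the saddle point. It thought that the ring closure would be geometrically easy, but that this ease would leave the electrostatic cost of separating the charges in place. Weighing the two, the forecaster guessed its barrier.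

Now the geometry. The calculation gives a C1-C4 distance of 1.89 Å at the transition state, against a C1-C4 distance of 1.60 Å at the product end of the path.

How far have the bonds come at that point? A word on definitions: the charges are IAO charges and the bond orders are of Wiberg's kind, in the IAO basis, at B3LYP-D3(BJ)/def2-SVP. The saddle point shows C1-C4 with a bond order of 0.50 at the transition state and C1-O2 with a bond order of 1.59. Beside them stand N8-C3 with a bond order of 1.39 and C3-C4 with a bond order of 1.38. By this count C1-C4 has made 60% of its change in bond order, and along the path the bonds change in one stage.

What do the two carbon atoms that join carry? The calculation gives C1 with a charge of 0.26 e at the reactant end of the path and C4 with a charge of -0.08 e. At the saddle point it finds C1 with a charge of 0.20 e at the transition state and C4 with a charge of -0.10 e.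

How high is the climb? For the energies, barriers are counted from the minimum at the reactant end of the path; unless something else is named they are given in electronic energy, in the gas phase, at ωB97M-V/def2-TZVP//B3LYP-D3(BJ)/def2-SVP. The calculation gives a barrier of 20.7 kcal/mol in electronic energy above the minimum at the reactant end of the path at ωB97M-V/def2-TZVP//B3LYP-D3(BJ)/def2-SVP in the gas phase. For the step as a whole it gives a reaction energy of 18.1 kcal/mol in electronic energy between the minima at the two ends of the path at ωB97M-V/def2-TZVP//B3LYP-D3(BJ)/def2-SVP in the gas phase.

The verdicts come item by item. On the place of the transition state: the blind forecast that the transition state would be late holds: the transition state is late. On the length of the new bond: the blind forecast of 1.95 Å for C1-C4 at the transition state came out 0.06 Å too long, which counts as a hit. On the barrier: the blind forecast of 23.0 kcal/mol for the barrier in electronic energy above the minimum at the reactant end of the path at ωB97M-V/def2-TZVP//B3LYP-D3(BJ)/def2-SVP in the gas phase came out 2.3 kcal/mol too high.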